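`C1CC1[NH2+:5][BH3-:6].CC[C:2](C(F)F)=[O:9]`

Look first at what sits around the reacting atoms. The reducing partner, `[BH3-:6][NH2+:5]C1CC1`, has boron B6 bonded to nitrogen N5, and N5 also carries a cyclopropyl ring. Both ketones have a difluoromethyl group on the carbonyl carbon C2. The other group on C2 is what changes: ethyl in `CCC(=O)C(F)F` and 2-furyl in `O=C(c1ccco1)C(F)F`. That group sits directly on an atom that takes a new bond. Written out with labels for the ethyl ketone, the step is `C1CC1[NH2+:5][BH3-:6].CC[C:2](C(F)F)=[O:9]>>C1CC1[NH:5][BH2:6].CC[C@@H:2](C(F)F)[OH:9]`. Two bonds form, H6-C2 and H5-O9, and two break, B6-H6 and H5-N5. The hydrogen on boron ends up on C2, and the hydrogen on nitrogen ends up on O9.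

The forecaster reasoned that ethyl would only slightly reduce the pull of C2 on the incoming hydride. It reasoned that the 2-furyl ring would share its electrons with the carbonyl and stabilize the starting ketone. The forecaster argued that this help would largely be lost as C2 turns tetrahedral in the transition state. It concluded that the ring would lower the reactant more than the transition state and would also weaken the pull on the hydride. The forecaster expected the ethyl ketone to react through the lower barrier and guessed a size for the gap.

The level is ωB97M-V/def2-TZVP//B3LYP-D3(BJ)/def2-SVP in the gas phase, the energies are given in electronic energy and a barrier is counted from the separated molecules, unless something else is named. On the order of the two ketones, the blind forecast that the ethyl member would have the lower barrier holds: the barrier in electronic energy above the separated molecules at ωB97M-V/def2-TZVP//B3LYP-D3(BJ)/def2-SVP in the gas phase for the ethyl member, 0.9 kcal/mol, is lower than that for the 2-furyl member, 3.2 kcal/mol. The blind forecast of 2.0 kcal/mol for the gap by which the ethyl member would lie below the other, both barriers taken in electronic energy above the separated molecules at ωB97M-V/def2-TZVP//B3LYP-D3(BJ)/def2-SVP in the gas phase, came out 0.3 kcal/mol too small, which counts as a hit. Between the two ketones, the barrier in electronic energy above the separated molecules at ωB97M-V/def2-TZVP//B3LYP-D3(BJ)/def2-SVP in the gas phase of the ethyl member lies 2.3 kcal/mol below that of the 2-furyl member.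

Now to the transition state of each member, bond by bond. The bond orders are of Wiberg's kind, in the IAO basis, at B3LYP-D3(BJ)/def2-SVP. The transition state is early in both members. The bond to ask about at the outset is H6-C2, on the carbon that carries the varied group. H6-C2 is further along than H5-N5 at the transition state of the ethyl member, and at the transition state of the ethyl member, B6-H6 and H6-C2 are about equally far along. Now the same bond with the 2-furyl ring on C2: at the transition state of the 2-furyl member, H5-N5 is less advanced than H6-C2, and at the transition state of the 2-furyl member, H5-O9 is less advanced than H6-C2.

Next is the boron side, where B6-H6 breaks. B6-H6 is further along than H5-N5 at the transition state of the ethyl member, and B6-H6 is further along than H5-O9 at the transition state of the ethyl member. With the 2-furyl ring in place, at the transition state of the 2-furyl member, H5-N5 is less advanced than B6-H6, and B6-H6 is further along than H5-O9 at the transition state of the 2-furyl member. The two bonds of H5 remain, H5-N5 breaking and H5-O9 forming. H5-O9 and H5-N5 are about equally far along at the transition state of the ethyl member, and H5-O9 and H5-N5 are about equally far along at the transition state of the 2-furyl member. Set side by side, the two members are about the same in the mean share of their change in bond order that the four forming and breaking bonds have made, the share of its change in bond order that H5-O9 has made, the share of its change in bond order that H6-C2 has made, the share of its change in bond order that H5-N5 has made, the share of its change in bond order that B6-H6 has made and the synchronicity, all at the transition state.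

At the end of the step, the reaction energy in electronic energy between the separate, relaxed molecules of the two sides at ωB97M-V/def2-TZVP//B3LYP-D3(BJ)/def2-SVP in the gas phase for the ethyl member, -25.5 kcal/mol, is lower than that for the 2-furyl member, -23.5 kcal/mol. Back at the barriers, the barrier in electronic energy above the separated molecules at B3LYP-D3(BJ)/def2-SVP in the gas phase for the 2-furyl member, -3.3 kcal/mol, is higher than that for the ethyl member, -5.9 kcal/mol.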